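`F[C:7]([CH:3]=[CH2:9])=[CH2:6].C1CC1[CH:2]=[O:8]`

Two new bonds have to be made, and each joins one molecule to the other. C9-C2 forms between a methylene end of the diene and the aldehyde carbon, and C6-O8 forms between the other methylene end and the aldehyde oxygen. Nothing has to be broken outright. C9-C3 drops to a single bond, C7-C6 drops to a single bond, and C2-O8 drops to a single bond, and in the same step C3-C7 rises to a double bond.

The four-carbon molecule is `C=CC(=C)F`, an open-chain diene, and with its labels it is `F[C:7]([CH:3]=[CH2:9])=[CH2:6]`. Its chain runs C9, C3, C7, C6, with a methylene group at each end. C3 carries one hydrogen, and C7 carries the fluorine. The fluorine therefore sits on an inner carbon of the diene, directly bonded to C6, the carbon that takes the oxygen.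

The other molecule is the aldehyde `O=CC1CC1`, with labels `C1CC1[CH:2]=[O:8]`. Its carbonyl carbon C2 carries one hydrogen and a cyclopropyl group, so this ring of three carbons sits directly on a reacting atom.

The product is `FC1=CC[C@H](C2CC2)OC1`, with labels `F[C:7]1=[CH:3][CH2:9][C@H:2](C2CC2)[O:8][CH2:6]1`. It has a ring of six atoms, five carbons and one oxygen, and going round it one meets C7, C3, C9, C2, O8 and C6. The fluorine stays on C7, which now belongs to the one alkene of the ring. The cyclopropyl group stays on C2, which is now a saturated ring carbon with one hydrogen, bonded to the ring oxygen on one side and to a ring methylene on the other. This carbon is a stereocentre, drawn with one configuration. The three-membered ring comes through intact.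

30 reactions that we have computed ourselves make up a card of this reaction's class: each, as drawn, a hetero-Diels-Alder reaction of a diene with a heterodienophile, each with a path that joins its two ends; all of them are computed here along the path that takes the endo approach, and pair a 2-substituted open-chain diene with an aliphatic aldehyde. The level is ωB97M-V/def2-TZVP//B3LYP-D3(BJ)/def2-SVP in the gas phase, the energies are electronic, and a barrier counts from the separated molecules. Eight of ten barriers of the card lie between 19.1 kcal/mol and 29.4 kcal/mol; the median is 27.0 kcal/mol. With each member left out in turn, the median of the others misses its barrier by 2.6 kcal/mol on the mean and comes within two kcal/mol for 60% of them. The card's estimate for this reaction, made without it, comes to 27.0 kcal/mol. Its calculated barrier is 32.4 kcal/mol. Among the card's barriers this one lies over the upper end of the span that holds eight of ten. At 5.4 kcal/mol too low, the estimate's miss is larger than the card's mean error of 2.6 kcal/mol. At the saddle point, C9-C2: between 2.03 Å and 2.10 Å in eight of ten of the card's reactions, 2.06 Å by the card's estimate, 2.02 Å in the calculation; C6-O8: between 1.95 Å and 2.04 Å in eight of ten of the card's reactions, 2.00 Å by the card's estimate, 2.01 Å in the calculation. By how far its bonds have changed, this is a central transition state.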